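Which way round does the azide `O=[N+]([O-])c1ccc([N:3]=[N+:9]=[N-:6])cc1` add across the double bond of the alkene `CO/[CH:1]=[CH:5]/C`, and in what do the two transition states differ?

In the azide, N3 carries the para-nitrophenyl ring, N9 stands in the middle of the three-nitrogen chain, and N6 is the terminal nitrogen with no substituent. In the alkene, C1 bears the methoxy group and C5 bears the methyl group, and each of these two carbons also carries one hydrogen. The two ends of the azide chain differ, and so do the two ends of the double bond, and that gives two ways to join them.

The path called methoxy-bearing carbon at substituted nitrogen is drawn as `O=[N+]([O-])c1ccc([N:3]=[N+:9]=[N-:6])cc1.CO/[CH:1]=[CH:5]/C>>CO[C@H:1]1[N:3](c2ccc([N+](=O)[O-])cc2)[N:9]=[N:6][C@@H:5]1C`. There N3-C1 and N6-C5 form, and the methoxy-bearing carbon ends up bonded to the nitrogen that holds the aryl ring. The path called methoxy-bearing carbon at terminal nitrogen is drawn as `O=[N+]([O-])c1ccc([N:3]=[N+:9]=[N-:6])cc1.CO/[CH:1]=[CH:5]/C>>CO[C@@H:1]1[N:6]=[N:9][N:3](c2ccc([N+](=O)[O-])cc2)[C@H:5]1C`. There N3-C5 and N6-C1 form, and the methyl-bearing carbon is the one bonded to that nitrogen. Each path closes a ring of five atoms, and on each one N3-N9 and C1-C5 drop to a single bond.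

The open questions are these. How far has each new bond come at its transition state? How high is each barrier? How do the charges on the reacting atoms compare between the two paths?

Bond orders are Wiberg bond orders in the IAO basis and charges are IAO charges, at B3LYP-D3(BJ)/def2-SVP. For the pair N3-C1 and N6-C5, N3-C1 has covered 22% of the way to its product bond order at the transition state of the methoxy-bearing carbon at substituted nitrogen path, and N6-C5 has covered 43% of the way to its product bond order. Put side by side, at the transition state of the methoxy-bearing carbon at substituted nitrogen path, N3-C1 is less advanced than N6-C5. For the pair N3-C5 and N6-C1, N3-C5 has covered 32% of the way to its product bond order at the transition state of the methoxy-bearing carbon at terminal nitrogen path, and N6-C1 has covered 36% of the way to its product bond order. As for the position on the path, the transition state is early in both paths.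

The heights of the two transition states come next. Unless something else is named, an energy here is an electronic energy at ωB97M-V/def2-TZVP on geometries from B3LYP-D3(BJ)/def2-SVP in the gas phase and a barrier is counted from the separated molecules. For the two barriers, going from the methoxy-bearing carbon at terminal nitrogen path to the methoxy-bearing carbon at substituted nitrogen path lowers the barrier in electronic energy above the separated molecules at ωB97M-V/def2-TZVP//B3LYP-D3(BJ)/def2-SVP in the gas phase by 4.1 kcal/mol, from 21.7 kcal/mol to 17.6 kcal/mol. The methoxy-bearing carbon at substituted nitrogen path is favoured over the methoxy-bearing carbon at terminal nitrogen path, of the paths computed. The method used for the geometries has barriers of its own: the barrier in electronic energy above the separated molecules at B3LYP-D3(BJ)/def2-SVP in the gas phase on the methoxy-bearing carbon at terminal nitrogen path, 14.4 kcal/mol, is higher than that on the methoxy-bearing carbon at substituted nitrogen path, 10.4 kcal/mol. The two products differ in energy as well: the reaction energy in electronic energy between the separate, relaxed molecules of the two sides at ωB97M-V/def2-TZVP//B3LYP-D3(BJ)/def2-SVP in the gas phase on the methoxy-bearing carbon at terminal nitrogen path, -32.3 kcal/mol, is higher than that on the methoxy-bearing carbon at substituted nitrogen path, -35.1 kcal/mol.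

Now the charges on the atoms of the forming ring. One transition state shows N3 with a charge of -0.23 e at the transition state of the methoxy-bearing carbon at substituted nitrogen path, C1 with a charge of 0.13 e and C5 with a charge of -0.17 e. The other shows N3 with a charge of -0.18 e at the transition state of the methoxy-bearing carbon at terminal nitrogen path, C1 with a charge of 0.06 e and C5 with a charge of -0.10 e. For the nitrogen that holds the aryl ring, the charge on N3 at the transition state of the methoxy-bearing carbon at terminal nitrogen path, -0.18 e, is more positive than that at the transition state of the methoxy-bearing carbon at substituted nitrogen path, -0.23 e.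

Does the charge on N3 at the transition state go along with the barrier here?

In this pair the lower barrier in electronic energy above the separated molecules at ωB97M-V/def2-TZVP//B3LYP-D3(BJ)/def2-SVP in the gas phase goes with the more negative charge on N3 at the transition state.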